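How do I think this step through, from the drawing to the height of its barrier?

Begin with the groups in the drawing: `COC(=O)[N-:4][N+:6](C)=[CH2:2].CC(C)[C:7]#[CH:8]>>COC(=O)[N:4]1[N:6](C)[CH2:2][C:7](C(C)C)=[CH:8]1`. N4 carries the formal negative charge and the methyl ester group of the carbamate. N6 carries the formal positive charge and a methyl group, and it is double-bonded to the methylene carbon C2. C7 bears the isopropyl group, C8 bears only a hydrogen, and these two carbons share a triple bond.

The step drawn here, read from left to right, is a 1,3-dipolar cycloaddition of an azomethine imine to an alkyne. Partner A is `[CH2:2]=[N+:6](C)[N-:4]C(=O)OC`, which bears C2, N4 and N6, and partner B is `[CH:8]#[C:7]C(C)C`, which bears C7 and C8.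

Two new bonds form, C2-C7 and N4-C8. C2-N6 drops to a single bond, and the triple bond C7-C8 ends as a double bond. The product as drawn holds a five-membered ring.

What could one foresee from this alone? The forecaster reasoned that the ester group on N4 would make that end of partner A less nucleophilic. It reasoned that partner B would be unactivated and stiff. The forecaster concluded that both points should push the barrier up. The forecaster mistook C2 for the nucleophilic end of partner A, which in an azomethine imine is the terminal nitrogen N4, and thought that C7 should be the electron-rich alkyne carbon. It expected C2-C7 to be the tighter bond at the transition state. The forecaster reasoned that N4 should be deactivated by its carbamate group, so N4-C8 should sit longer. It expected C2-C7 to be further along than N4-C8.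

Now look at the saddle point itself. The optimised structure has C2-C7 at 2.30 Å and N4-C8 at 2.25 Å at the transition state, and it shows a single imaginary frequency of 330i cm-1. The blind forecast of 2.20 Å for C2-C7 at the transition state is 0.10 Å shorter than the calculated value and counts as a hit. For the nitrogen end, the forecast of 2.50 Å for N4-C8 is 0.25 Å longer than the calculated value.

How far has each bond come? To answer that, note that by bond order is meant the Wiberg bond order in the IAO basis, by charge the IAO charge, at B3LYP-D3(BJ)/def2-SVP. The forming bonds stand at C2-C7 with a bond order of 0.28 at the transition state and N4-C8 with a bond order of 0.25. C2-C7 has made 28% of its change in bond order, and N4-C8 has made 23% of its change in bond order. The blind forecast that C2-C7 would be further along than N4-C8 at the transition state stays open: the calculation does not settle it.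

Where on the path does this point lie? The saddle point is early, and the two forming bonds have made 25% of their change in bond order on average at the transition state. Along the path the bonds change in one stage.

Which partner gives electrons? The frontier orbitals speak to that: the gap from the HOMO of partner B to the LUMO of partner A at B3LYP-D3(BJ)/def2-SVP, 5.7 eV, is smaller than the gap from the HOMO of partner A to the LUMO of partner B at B3LYP-D3(BJ)/def2-SVP, 7.1 eV.

Before any energy, one convention: unless something else is named, barriers are counted from the complex of the two partners and given in free energy (low modes after Grimme, 1 atm), in the gas phase, at ωB97M-V/def2-TZVP//B3LYP-D3(BJ)/def2-SVP. What does it cost to bend each partner into shape? The electronic distortion energy of partner B at B3LYP-D3(BJ)/def2-SVP in the gas phase, 7.6 kcal/mol, is smaller than that of partner A, 8.7 kcal/mol. Once bent, the partners meet with an electronic interaction energy of -13.6 kcal/mol between the two distorted partners at the transition state at B3LYP-D3(BJ)/def2-SVP in the gas phase.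

So how high is the climb? The step has a barrier that comes to 15.9 kcal/mol above the complex of the two partners, in free energy (low modes after Grimme, 1 atm) at ωB97M-V/def2-TZVP//B3LYP-D3(BJ)/def2-SVP in the gas phase. As to that height, the blind forecast of 22.0 kcal/mol for the barrier in free energy (low modes after Grimme, 1 atm) above the complex of the two partners at ωB97M-V/def2-TZVP//B3LYP-D3(BJ)/def2-SVP in the gas phase lies 6.1 kcal/mol over the calculated value.

Where does the step end? The path finishes with a reaction energy of -54.1 kcal/mol between the minima at the two ends of the path, in free energy (low modes after Grimme, 1 atm) at ωB97M-V/def2-TZVP//B3LYP-D3(BJ)/def2-SVP in the gas phase.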